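`C[C@@:1]1(C=O)[CH2:2][C:7](=O)[O:6]1`

Two bonds have to break in this step, C2-C7 and C1-O6, and no bond forms between atoms that are unbonded in the reactant. Two of the links that remain change as well: C2-C1 rises to a double bond, and O6-C7 rises to a double bond. The reactant `C[C@@:1]1(C=O)[CH2:2][C:7](=O)[O:6]1` is a lactone with a four-membered ring. Its ring runs from C1 to C2, on to C7, then to O6 and back to C1. C1 is a stereocentre and carries a methyl group and a formyl group, C2 is a methylene group, and C7 is the carbonyl carbon of the lactone, with a second oxygen outside the ring. The two bonds that break stand opposite each other in the ring, so the ring splits into two fragments. C1 and C2 end up in the unsaturated aldehyde `[CH2:2]=[C:1](C)C=O`, which keeps the methyl and formyl groups on C1 and has lost its stereocentre. C7 and O6, with the oxygen outside the ring, end up in carbon dioxide, `O=C=O`.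

Two questions are open. Where along the path does the transition state lie? And do C2-C7 and C1-O6 break together or one after the other?

Two conventions apply from here on. The level is B3LYP-D3(BJ)/def2-SVP in the gas phase and the energies are given in electronic energy, unless something else is named; a barrier is counted from the minimum at the reactant end of the path. The charges are IAO charges and the bond orders are of Wiberg's kind, in the IAO basis.

The pairs of atoms to look at on the climb are C1 with O6 and C2 with C7. In the calculation, at 25% of the stretch of the path in which the bonds change the electronic energy at B3LYP-D3(BJ)/def2-SVP in the gas phase is 20.8 kcal/mol above the minimum at the reactant end of the path, with C2-C7 at 1.55 Å (bond order 0.90), C1-O6 at 1.90 Å (0.60).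

The next place to look at is the top of the path, where the ring atoms pass through the saddle point. On the computed path, the transition state comes at 57% of the stretch of the path in which the bonds change, and judged by how far the bond changes have come, the transition state is late. The height of this saddle point is a barrier of 34.6 kcal/mol in electronic energy above the minimum at the reactant end of the path at B3LYP-D3(BJ)/def2-SVP in the gas phase. Beside it stands a barrier of 41.3 kcal/mol in electronic energy above the minimum at the reactant end of the path at ωB97M-V/def2-TZVP//B3LYP-D3(BJ)/def2-SVP in the gas phase. Which of the two ring bonds has come further at the top? The calculation settles it: at the transition state, C2-C7 is less advanced than C1-O6.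

The path then runs on toward the aldehyde and carbon dioxide, and the same two pairs of atoms remain the ones to look at. Along the computed path, at 77% of the stretch of the path in which the bonds change the electronic energy at B3LYP-D3(BJ)/def2-SVP in the gas phase is 25.2 kcal/mol above the minimum at the reactant end of the path, with C2-C7 at 1.98 Å (bond order 0.25), C1-O6 at 2.28 Å (0.03).

The sequence of the two bond changes remains to be settled. C1-O6 is half changed at 39% of the stretch of the path in which the bonds change, and C2-C7 is half changed at 62% of that stretch. Along the path the bonds change in one stage, and along the path C2-C7 lags behind C1-O6.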